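`FC(F)(F)[C:3]#[N+:6][O-:5].C[C:1](C)=[N:9]C(F)(F)F`

A trifluoromethyl group sits on C3 of `FC(F)(F)[C:3]#[N+:6][O-:5]`; C3 is triply bonded to N6, which carries a formal positive charge and is joined to O5, which carries a formal negative charge. In `C[C:1](C)=[N:9]C(F)(F)F`, C1 bears two methyl groups and is doubly bonded to N9, and N9 bears a trifluoromethyl group of its own. The step as drawn is `FC(F)(F)[C:3]#[N+:6][O-:5].C[C:1](C)=[N:9]C(F)(F)F>>C[C:1]1(C)[O:5][N:6]=[C:3](C(F)(F)F)[N:9]1C(F)(F)F`. As drawn, from left to right, this step is a 1,3-dipolar cycloaddition of a nitrile oxide to an imine. In the drawn product, `C[C:1]1(C)[O:5][N:6]=[C:3](C(F)(F)F)[N:9]1C(F)(F)F`, a ring of five atoms runs from C1 through O5, N6, C3 and N9 back to C1. C1 keeps both methyl groups and stands between O5 and N9, while C3 keeps its trifluoromethyl group and stands between N6 and N9. Two bonds form, C3-N9 and O5-C1. C3-N9 links the two atoms that bear trifluoromethyl groups, and O5-C1 links the oxygen to the carbon with the two methyl groups. N9-C1 drops to a single bond, and C3-N6, drawn triple in the open partner, is drawn double in the ring. Open in the drawing are the height of the barrier, the place of the transition state on the way, and whether the new bonds change together or one after the other.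

The bond orders are of Wiberg's kind, in the IAO basis. Throughout, energies are given in electronic energy at B3LYP-D3(BJ)/def2-SVP in the gas phase, unless something else is named, and a barrier is counted from the complex of the two partners. The atoms to look at are C3 and N9, and O5 and C1. 1% into the stretch of the path in which the bonds change, the electronic energy at B3LYP-D3(BJ)/def2-SVP in the gas phase stands at 9.2 kcal/mol above the complex of the two partners; C3-N9 is 2.36 Å long (bond order 0.07), O5-C1 is 2.72 Å long (0.04). How high is the barrier on this path? The calculation gives a barrier of 14.8 kcal/mol in electronic energy above the complex of the two partners at B3LYP-D3(BJ)/def2-SVP in the gas phase. Beside it stands a barrier of 17.0 kcal/mol in electronic energy above the complex of the two partners at ωB97M-V/def2-TZVP//B3LYP-D3(BJ)/def2-SVP in the gas phase. Where on the way does the transition state stand? The transition state lies at 27% of the stretch of the path in which the bonds change. How far have the two forming bonds changed at that point? The two forming bonds have made 24% of their change in bond order at the transition state, on average: by that measure (under 40% early, over 60% late) it is early; where it lies on the way, in per cent of the stretch, is another measure. Do C3-N9 and O5-C1 change together or one after the other? Along the path C3-N9 changes before O5-C1. In numbers, C3-N9 is half changed at 37% of the stretch of the path in which the bonds change, and O5-C1 is half changed at 63% of that stretch. Along the path the bonds change in one stage. Back at N9 and O5, and at their new partners C3 and C1, 76% into the stretch of the path in which the bonds change, the electronic energy at B3LYP-D3(BJ)/def2-SVP in the gas phase stands at 13.6 kcal/mol below the complex of the two partners; C3-N9 is 1.48 Å long (bond order 0.95), O5-C1 is 1.87 Å long (0.60). At 76% of that stretch the path is not yet at its end: the energy there lies 19.6 kcal/mol above the minimum at the product end of the path. The calculation assigns the step as a whole a -33.2 kcal/mol reaction energy in electronic energy between the minima at the two ends of the path at B3LYP-D3(BJ)/def2-SVP in the gas phase.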